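`CC[C:9](=[O:2])/[C:5](c1cccnc1)=[C:3](/C)[O:1][SiH3:6]`

What does exchanging the 3-pyridyl group on C5 for a cyanomethyl group do to the barrier of the silyl shift from O1 to O2, and what do the two transition states look like?

The answer starts from the drawn structures. The 3-pyridyl member reacts as `CC[C:9](=[O:2])/[C:5](c1cccnc1)=[C:3](/C)[O:1][SiH3:6]>>CC/[C:9]([O:2][SiH3:6])=[C:5](\c1cccnc1)[C:3](C)=[O:1]`, and the cyanomethyl member as `CC[C:9](=[O:2])/[C:5](CC#N)=[C:3](/C)[O:1][SiH3:6]>>CC/[C:9]([O:2][SiH3:6])=[C:5](\CC#N)[C:3](C)=[O:1]`. In both, Si6 sits on O1, and O1 is joined to C3, which also bears a methyl group. O2 is the carbonyl oxygen on C9, which also bears an ethyl group. C5 links C3 and C9 and carries the group that varies. In the 3-pyridyl member a ring carbon is bonded directly to C5; in the cyanomethyl member a methylene carbon stands between C5 and the cyano group. O2-Si6 forms and O1-Si6 breaks. C5 is bonded to neither oxygen, and the varied group makes or breaks no bond of its own. It stands on the middle carbon of the chain, where the drawing moves the double bond: C5-C3 drops to a single bond and C9-C5 rises to a double bond, while C3-O1 rises to a double bond and O2-C9 drops to a single bond.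

From these structures the forecaster reasoned that the transition state would have more enolate-like character than either end. It pictured a cationic silicon and a backbone with delocalized negative charge over both oxygens and C5. A group on C5 that could spread negative charge should lower the barrier. The 3-pyridyl ring was expected to take such charge into its pi system. The cyanomethyl group was expected to act only inductively through its saturated carbon, and its help to the transition state should be smaller. The forecaster concluded that the 3-pyridyl member would have the lower barrier, and it guessed a size for the gap.

What follows is electronic energy at ωB97M-V/def2-TZVP on geometries from B3LYP-D3(BJ)/def2-SVP in the gas phase wherever nothing else is named, with each barrier counted from the reactant at its lowest located minimum. As to the order of the two members, the blind forecast that the 3-pyridyl member would have the lower barrier does not hold: the barrier in electronic energy above the reactant at its lowest located minimum at ωB97M-V/def2-TZVP//B3LYP-D3(BJ)/def2-SVP in the gas phase for the cyanomethyl member, 2.3 kcal/mol, is lower than that for the 3-pyridyl member, 4.9 kcal/mol. The blind forecast of 1.5 kcal/mol for the gap by which the 3-pyridyl member would lie below the other, both barriers taken in electronic energy above the reactant at its lowest located minimum at ωB97M-V/def2-TZVP//B3LYP-D3(BJ)/def2-SVP in the gas phase, came out 4.1 kcal/mol too large. Going from the 3-pyridyl member to the cyanomethyl member, the barrier in electronic energy above the reactant at its lowest located minimum at ωB97M-V/def2-TZVP//B3LYP-D3(BJ)/def2-SVP in the gas phase of the cyanomethyl member lies 2.6 kcal/mol below that of the 3-pyridyl member.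

The bonds to silicon are the place to look at each transition state, O2-Si6 for the bond that forms and O1-Si6 for the bond that breaks. O2-Si6 at the transition state of the 3-pyridyl member, 1.89 Å, and O1-Si6, 1.89 Å, are about the same. On the cyanomethyl side, O2-Si6 at the transition state of the cyanomethyl member, 1.90 Å, and O1-Si6, 1.90 Å, are about the same. Along the path, the transition state is central in both members. Bond orders are Wiberg bond orders in the IAO basis, at B3LYP-D3(BJ)/def2-SVP. Setting the two members side by side, the two members are about the same in the O2-Si6 distance, the O1-Si6 distance, the mean share of their change in bond order that the two forming and breaking bonds have made and the synchronicity, all at the transition state.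

The step ends at the product, where Si6 sits on O2. Between the two sides of the step, the reaction energy in electronic energy between the separate, relaxed molecules of the two sides at ωB97M-V/def2-TZVP//B3LYP-D3(BJ)/def2-SVP in the gas phase for the 3-pyridyl member, 0.2 kcal/mol, is higher than that for the cyanomethyl member, -0.9 kcal/mol. The geometry method gives its own pair of barriers: the barrier in electronic energy above the reactant at its lowest located minimum at B3LYP-D3(BJ)/def2-SVP in the gas phase for the cyanomethyl member, 2.7 kcal/mol, is lower than that for the 3-pyridyl member, 4.8 kcal/mol.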